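Let us draw the methyl member on the board, `C[C:1]#[N+:9][CH2-:8].C[N:6]=[CH2:3]>>C[C:1]1=[N:9][CH2:8][N:6](C)[CH2:3]1`, and begin with what sits on the reacting atoms. One molecule is `[CH2-:8][N+:9]#[C:1]C`: a chain of three atoms, C1, N9 and C8, with the methyl group on C1 and a plain methylene at C8. Its partner is `[CH2:3]=[N:6]C`, where the methylene carbon C3 is doubly bonded to N6, and N6 carries a methyl group.

Now we join the ends of the two molecules. C1-C3 forms, C8-N6 forms, C1-N9 drops from a triple to a double bond, and C3-N6 drops to a single bond. The drawn product, `CC1=NCN(C)C1`, is a five-membered ring of three carbons and two nitrogens. All five members share these changes and this partner.

What differs between them? We look at C1 alone, as the group that varies sits directly on an atom that takes up a new bond. As drawn, the five sort into three groups. In `[CH:1]#[N+:9][CH2-:8]`, the hydrogen member, C1 bears hydrogen. In the methyl member and in `[CH2-:8][N+:9]#[C:1]CC`, the ethyl member, a saturated carbon is attached to C1. In `[CH2-:8][N+:9]#[C:1]c1ccccc1`, the phenyl member, and `[CH2-:8][N+:9]#[C:1]c1ccc(F)cc1`, the 4-fluorophenyl member, C1 is attached to a carbon of a benzene ring, and in the second of these a fluorine stands at the ring position opposite that attachment.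

So we have three questions for the board. How high is each barrier? Which other quantity changes from member to member along with it? And how do the two new bonds stand at the saddle point?

One convention comes first: energies are given in electronic energy at ωB97M-V/def2-TZVP//B3LYP-D3(BJ)/def2-SVP in the gas phase, unless something else is named, and a barrier is counted from the separated molecules.

We begin by setting one saturated member beside one ring member: the barrier in electronic energy above the separated molecules at ωB97M-V/def2-TZVP//B3LYP-D3(BJ)/def2-SVP in the gas phase for the methyl member, 5.3 kcal/mol, and that for the 4-fluorophenyl member, 5.1 kcal/mol, are about the same.

Now the hydrogen member beside the plain ring: the barrier in electronic energy above the separated molecules at ωB97M-V/def2-TZVP//B3LYP-D3(BJ)/def2-SVP in the gas phase for the hydrogen member, 6.1 kcal/mol, is higher than that for the phenyl member, 5.0 kcal/mol.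

That leaves a barrier of 5.0 kcal/mol in electronic energy above the separated molecules at ωB97M-V/def2-TZVP//B3LYP-D3(BJ)/def2-SVP in the gas phase for the ethyl member.

Next to these stands a range of 1.1 kcal/mol between the lowest and the highest value of the barrier in electronic energy above the separated molecules at ωB97M-V/def2-TZVP//B3LYP-D3(BJ)/def2-SVP in the gas phase in the series.

Does the reaction energy go along with the barrier here? We take the whole change from the separate molecules to the ring. In rising order of the reaction energy in electronic energy between the separate, relaxed molecules of the two sides at ωB97M-V/def2-TZVP//B3LYP-D3(BJ)/def2-SVP in the gas phase: the ethyl member, -70.0 kcal/mol, and the methyl member, -70.0 kcal/mol, and the phenyl member, -69.7 kcal/mol, and the 4-fluorophenyl member, -69.5 kcal/mol, about the same; the hydrogen member, -67.6 kcal/mol.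

Now we turn to the geometry of the saddle point, one bond at a time, and start with the bond that closes onto the nitrogen of the partner. In rising order of the length of C8-N6 at the transition state: the hydrogen member, 2.32 Å; the 4-fluorophenyl member, 2.37 Å, and the phenyl member, 2.38 Å, and the ethyl member, 2.40 Å, and the methyl member, 2.40 Å, about the same.

And the other new bond? The optimised structures have C1-C3 measuring 2.30 Å at the transition state of the methyl member, C1-C3 measuring 2.31 Å at the transition state of the ethyl member and C1-C3 measuring 2.32 Å at the transition state of the phenyl member. Beside these we write C1-C3 measuring 2.33 Å at the transition state of the 4-fluorophenyl member and C1-C3 measuring 2.33 Å at the transition state of the hydrogen member.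

Lengths alone leave a question open: how far have the forming bonds come? By bond order is meant the Wiberg bond order in the IAO basis, at B3LYP-D3(BJ)/def2-SVP. The transition state is early in all five members. On average the two forming bonds stand at 26% of their change in bond order at the transition state of the hydrogen member. On average the two forming bonds stand at 26% of their change in bond order at the transition state of the methyl member.

How evenly do the two new bonds change? We write up a synchronicity of 0.91 at the transition state of the hydrogen member, a synchronicity of 0.88 at the transition state of the phenyl member and a synchronicity of 0.88 at the transition state of the 4-fluorophenyl member. Beside them go a synchronicity of 0.86 at the transition state of the ethyl member and a synchronicity of 0.86 at the transition state of the methyl member.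

One fact belongs to a single member: C1-C3 and C8-N6 are about equally far along at the transition state of the hydrogen member.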